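In `CC(C)O[C:2](=[O:3])[CH:4]=[C:6]=[O:8].Cl[C:1]#[CH:5]>>CC(C)O[c:2]1[o:3][c:1](Cl)[cH:5][c:6](=[O:8])[cH:4]1` the bonds to be made are O3-C1 and C6-C5, and no bond between two atoms has to be broken outright. As drawn, from left to right, this step is a [4+2] cycloaddition of an alpha-oxoketene with an alkyne to a 4H-pyran-4-one. The alpha-oxoketene `CC(C)O[C:2](=[O:3])[CH:4]=[C:6]=[O:8]` is an isopropyl ester: the isopropoxy oxygen and the carbonyl oxygen O3 stand on C2, and C2 is joined through C4, which carries one hydrogen, to the ketene carbon C6, which bears O8. The alkyne `[CH:5]#[C:1]Cl` has two carbons, C1 with chlorine and C5 with hydrogen. The new bonds join the carbonyl oxygen to the chlorine-bearing end of the alkyne and the ketene carbon to its hydrogen-bearing end. O3-C2 drops to a single bond, C2-C4 rises to a double bond and C4-C6 drops to a single bond. C1-C5, a triple bond in the alkyne, is a double bond in the product `CC(C)O[c:2]1[cH:4][c:6](=[O:8])[cH:5][c:1](Cl)[o:3]1`. That product has a six-membered ring running through O3, C1, C5, C6, C4 and C2, with C6 and its carbonyl oxygen O8 across the ring from O3. The structures are the gas-phase ones throughout, and a solvent model is laid on them in single-point calculations; all barriers rest on electronic energies from B3LYP-D3(BJ)/def2-SVP; a barrier is counted from the separated molecules. This step's barrier stands at 17.4 kcal/mol in the gas phase and at 18.4 kcal/mol in a conductor-like polarizable continuum model of toluene, a shift of +1.0 kcal/mol with the change of medium. Looking at all 277 counted steps of this class, the median of the shifts is +1.4 kcal/mol, and +0.8 kcal/mol to +1.8 kcal/mol is the span of eight in ten; this step, itself counted, lies within that span. Turning to a further step of this class, to get the barrier in the conductor-like model of toluene, add 1.4 kcal/mol to the one in the gas phase; the margin that goes with the estimate is 0.6 kcal/mol (so far does the span reach from its median); that margin is on the change of medium alone. This step's barrier by the rule is 17.4 kcal/mol plus 1.4 kcal/mol, which is 18.8 kcal/mol; computed in the conductor-like model of toluene, the barrier is 18.4 kcal/mol, so that 0.4 kcal/mol lies between the two, inside the margin; had nothing been added, 1.0 kcal/mol would lie between the two. With the geometries unchanged, a better level, ωB97M-V/def2-TZVP, gives this step a gas-phase barrier of 25.2 kcal/mol.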